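`[C-:7]#[O+:6].[H]/N=[C:5](\C#N)[N:9](C)C`

Which bonds have to be made and broken, among C7-C5, N9-C7, N9-C5 and C7-O6, in `[C-:7]#[O+:6].[H]/N=[C:5](\C#N)[N:9](C)C>>[H]/N=[C:5](\C#N)[C:7](=[O:6])[N:9](C)C`, and how high is the barrier of this step? In this step, as in every member of its class, a carbon-carbon bond forms, a carbon-nitrogen bond forms, a carbon-nitrogen bond breaks and a carbon-oxygen triple bond becomes a double bond; the members are steps that start from two molecules, all from a public data set and recomputed here. Membership goes by the changing bonds and by which of them share an atom, not by what else the molecules bear; the largest member has 10 non-hydrogen atoms. One molecule is carbon monoxide, with C7 triply bonded to O6, the formal negative charge on C7 and the formal positive charge on O6. The other has C5 at its centre, and C5 carries three substituents: a double bond to a nitrogen that bears hydrogen, a cyano group, and the dimethylamino nitrogen N9 with its two methyl groups. C7-C5 forms, joining the carbon of carbon monoxide to that central carbon. N9-C7 forms as well and N9-C5 breaks, and N9 passes from C5 to C7. C7-O6 drops from a triple to a double bond, and the formal charges on C7 and O6 are gone. At the saddle point the reacting atoms C5, C7 and N9 form a ring of three, and O6 lies outside it. New in the product is the dimethylamide group, whose carbonyl carbon C7 is bonded to O6, N9 and C5. C5 now bears C7 in the place of N9. The two barriers told here count from the separated molecules; in this class two molecules meet at the saddle point; all at B3LYP-D3(BJ)/def2-SVP, geometries and harmonic frequencies too, as ideal gases at 298.15 K and 1 atm each. A Gibbs free energy of activation adds to the electronic barrier the changes in zero-point energy, thermal enthalpy and, times minus the temperature, entropy. In electronic energy the barrier is 67.7 kcal/mol, in free energy 78.6 kcal/mol: this step's correction comes to +10.9 kcal/mol. +11.8 kcal/mol is the entropy term by itself: where two molecules moved and turned freely, one unit does so at the saddle point, and the rest has become vibration. In the 66 steps counted for this class the median correction is +10.5 kcal/mol, four in five from +9.5 kcal/mol to +11.4 kcal/mol; this step's correction lies inside that range. For a further step of the class: its electronic barrier plus 10.5 kcal/mol, margin 1.0 kcal/mol: enough in at least four of five counted steps. Here: 78.2 kcal/mol by the sum, 78.6 kcal/mol by the calculation: 0.4 kcal/mol apart, inside the margin.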